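Take the step as drawn: `CC(C)(C)C[C:2]#[CH:1].C1CO[BH:7]O1>>CC(C)(C)C/[CH:2]=[CH:1]/[B:7]1OCCO1`. Look first at the alkyne. C1 carries one hydrogen, and C2 carries a methylene group, which leads on to a tert-butyl group. On the other partner, B7 carries H7 and two oxygens. Those oxygens belong to a ring of five members, closed by two methylene groups. What must change? C1-B7 forms and C2-H7 forms, and B7-H7 breaks. In the product, B7 is bonded to C1 and the former H7 is bonded to C2. The step drawn here, read from left to right, is a hydroboration of an alkyne by a free monomeric borane, boron and hydrogen adding to one side over four centres.

So how high is the saddle point of this step? Is that height one number or several? And from which starting point do you count it?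

The setting, unless another is named: electronic energy, ωB97M-V/def2-TZVP//B3LYP-D3(BJ)/def2-SVP, the gas phase, with a barrier measured from the separated molecules. Begin with the plain electronic barrier. The calculation finds a barrier that comes to 32.6 kcal/mol above the separated molecules, in electronic energy at ωB97M-V/def2-TZVP//B3LYP-D3(BJ)/def2-SVP in the gas phase.

Now walk from one kind of energy to the next, and keep the zero where it is. Zero-point energy is the vibrational energy that a molecule holds even in its lowest state. With that term included, you read a barrier that comes to 32.8 kcal/mol above the separated molecules, in electronic energy with zero-point energy at ωB97M-V/def2-TZVP//B3LYP-D3(BJ)/def2-SVP in the gas phase. What does enthalpy do? It shows a barrier that comes to 32.2 kcal/mol above the separated molecules, in enthalpy at ωB97M-V/def2-TZVP//B3LYP-D3(BJ)/def2-SVP in the gas phase. And free energy? The harmonic treatment shows a barrier that comes to 45.2 kcal/mol above the separated molecules, in free energy (harmonic, 1 atm) at ωB97M-V/def2-TZVP//B3LYP-D3(BJ)/def2-SVP in the gas phase. Now turn to the low modes, and you find a barrier that comes to 45.8 kcal/mol above the separated molecules, in free energy (low modes after Grimme, 1 atm) at ωB97M-V/def2-TZVP//B3LYP-D3(BJ)/def2-SVP in the gas phase. Then comes the standard state. The harmonic free energy now shows a barrier that comes to 43.3 kcal/mol above the separated molecules, in free energy (harmonic, 1 M) at ωB97M-V/def2-TZVP//B3LYP-D3(BJ)/def2-SVP in the gas phase. The low-mode treatment shows a barrier that comes to 43.9 kcal/mol above the separated molecules, in free energy (low modes after Grimme, 1 M) at ωB97M-V/def2-TZVP//B3LYP-D3(BJ)/def2-SVP in the gas phase.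

From where do you count, though? So far the zero has been the separated molecules. The two partners also form a complex, and that minimum is a starting point of its own. Take it as the zero and you read a barrier that comes to 37.7 kcal/mol above the complex of the two partners, in electronic energy at ωB97M-V/def2-TZVP//B3LYP-D3(BJ)/def2-SVP in the gas phase. Harmonic free energy from there shows a barrier that comes to 40.1 kcal/mol above the complex of the two partners, in free energy (harmonic, 1 atm) at ωB97M-V/def2-TZVP//B3LYP-D3(BJ)/def2-SVP in the gas phase. How far apart do the two zeros lie? Counted from the complex of the two partners the barrier in electronic energy at B3LYP-D3(BJ)/def2-SVP in the gas phase is 6.6 kcal/mol higher than counted from the separated molecules. Keep basis-set superposition in mind: with a double-zeta basis, partners that sit close use each other's basis functions, so the complex and the saddle point both come out a few kcal/mol too low relative to the separated molecules.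

Where does the step lead? The step has a reaction energy of -42.8 kcal/mol between the minima at the two ends of the path, in electronic energy at ωB97M-V/def2-TZVP//B3LYP-D3(BJ)/def2-SVP in the gas phase. The path has a reaction energy of -44.7 kcal/mol between the minima at the two ends of the path, in electronic energy at B3LYP-D3(BJ)/def2-SVP in the gas phase.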